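Let us start with what is drawn. The diene `[CH2:3]=[CH:5]/[CH:2]=[CH:1]/COC` carries a methoxymethyl group on C1, and its other end, C3, is a plain methylene. The dienophile `[CH2:8]=[CH:4]C=O` has the formyl group on C4, and C8 is its methylene end. The product `COC[C@@H:1]1[CH:2]=[CH:5][CH2:3][C@H:4](C=O)[CH2:8]1` is a cyclohexene. C3-C4 forms and C1-C8 forms, while C5-C2 rises to a double bond. C3-C5, C2-C1 and C4-C8 each drop to a single bond. At the saddle point the reacting atoms form a ring of six, endo, with the formyl group s-cis to the C4-C8 double bond.

What would one say about the energies from the structures alone? The forecaster reasoned that the methoxymethyl group is only a weak donor. It reasoned that the formyl group makes the dienophile a decent partner for a plain diene. The forecaster judged the pairing of C1 with C8 to be the electronically mismatched orientation, and it expected this to push the barrier up. For the reaction energy it reasoned that two pi bonds are traded for two sigma bonds, and it expected a clearly exothermic step.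

Now we need a convention: unless something else is named, an energy here is an electronic energy at ωB97M-V/def2-TZVP on geometries from B3LYP-D3(BJ)/def2-SVP in the gas phase, and a barrier is counted from the separated molecules. With that fixed, the calculation finds a barrier of 16.0 kcal/mol in electronic energy above the separated molecules at ωB97M-V/def2-TZVP//B3LYP-D3(BJ)/def2-SVP in the gas phase. On the climb, then, the blind forecast of 20.5 kcal/mol for the barrier in electronic energy above the separated molecules at ωB97M-V/def2-TZVP//B3LYP-D3(BJ)/def2-SVP in the gas phase came out 4.5 kcal/mol too high. Across the whole step we have a reaction energy in electronic energy between the separate, relaxed molecules of the two sides at ωB97M-V/def2-TZVP//B3LYP-D3(BJ)/def2-SVP in the gas phase that comes to -45.1 kcal/mol. The blind forecast of -38.0 kcal/mol for the reaction energy in electronic energy between the separate, relaxed molecules of the two sides at ωB97M-V/def2-TZVP//B3LYP-D3(BJ)/def2-SVP in the gas phase came out 7.1 kcal/mol too high.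

The same saddle point can be quoted in other kinds of energy. With vibrations included we write a barrier of 18.2 kcal/mol in electronic energy with zero-point energy above the separated molecules at ωB97M-V/def2-TZVP//B3LYP-D3(BJ)/def2-SVP in the gas phase. The next kind on the board is a barrier of 17.1 kcal/mol in enthalpy above the separated molecules at ωB97M-V/def2-TZVP//B3LYP-D3(BJ)/def2-SVP in the gas phase. Then comes a barrier of 31.4 kcal/mol in free energy (harmonic, 1 atm) above the separated molecules at ωB97M-V/def2-TZVP//B3LYP-D3(BJ)/def2-SVP in the gas phase. Treating the soft vibrations differently, we get a barrier of 31.9 kcal/mol in free energy (low modes after Grimme, 1 atm) above the separated molecules at ωB97M-V/def2-TZVP//B3LYP-D3(BJ)/def2-SVP in the gas phase. The standard state of a free energy for a dissolved species is a concentration of one mole per litre for each species, in place of a fixed gas pressure. Converted to that state, the computed value is a barrier of 30.0 kcal/mol in free energy (low modes after Grimme, 1 M) above the separated molecules at ωB97M-V/def2-TZVP//B3LYP-D3(BJ)/def2-SVP in the gas phase.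

The remaining question is from where we count. The two partners can meet in a complex ahead of the saddle point, and from there the optimised structures yield a barrier of 16.3 kcal/mol in electronic energy above the complex of the two partners at ωB97M-V/def2-TZVP//B3LYP-D3(BJ)/def2-SVP in the gas phase. In free energy, that same starting point leaves a barrier of 19.8 kcal/mol in free energy (low modes after Grimme, 1 M) above the complex of the two partners at ωB97M-V/def2-TZVP//B3LYP-D3(BJ)/def2-SVP in the gas phase.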